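At the reactant end of the path every bond still stands as drawn in `C[Si:8](C)(C)[C@H:4]1[CH:7]=[CH:9][CH:3]=[C:1]1c1ncco1>>C[Si:8](C)(C)[C@@:1]1(c2ncco2)[CH:4]=[CH:7][CH:9]=[CH:3]1`. As drawn, from left to right, this step is a [1,5]-sigmatropic shift of a silyl group around a cyclopentadiene ring. The reactant, `C[Si:8](C)(C)[C@H:4]1[CH:7]=[CH:9][CH:3]=[C:1]1c1ncco1`, is built on a five-membered carbon ring with two double bonds, C7-C9 and C1-C3. The single bond C3-C9 joins these two double bonds into a diene. The fifth ring atom, C4, is saturated and closes the ring by its bonds to C7 and to C1. C4 carries one hydrogen and the trimethylsilyl group, whose silicon is Si8. C1 and C4 are thus direct neighbours in the ring, and the silicon is bonded to C4 in the reactant. C1 is a ring carbon of the diene and bears no hydrogen. It bears an oxazole ring instead, attached through the carbon that lies between the nitrogen and the oxygen of that oxazole. C3, C9 and C7 each bear one hydrogen, in the reactant and in the product alike.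

The product is `C[Si:8](C)(C)[C:1]1(c2ncco2)[CH:4]=[CH:7][CH:9]=[CH:3]1`. Here C1 is the saturated ring atom, and it holds the trimethylsilyl group and the oxazole ring on the same carbon. C4 has kept its hydrogen and has become a ring carbon of the new diene. In this one step, Si8-C1 forms and Si8-C4 breaks: one bond to silicon is made and one is lost, at two neighbouring ring carbons. Around the ring the double bonds shift as well. C4-C7 rises to a double bond. C3-C9 rises to a double bond. C1-C3 drops to a single bond. C9-C7 drops to a single bond. The three methyl groups stay on Si8, and the oxazole ring stays on C1, so none of the bonds within these groups stands among those that change. The atoms at the two ends of the shift therefore differ as drawn: C4 bears a hydrogen, and C1 bears the oxazole ring.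

Counted from the minimum at the reactant end of the path, the energies are electronic, at B3LYP-D3(BJ)/def2-SVP in the gas phase; how far a bond has come is measured by the share made of its change in Wiberg bond order from end to end of the path. The barrier comes to 16.8 kcal/mol, the reaction energy to +7.3 kcal/mol. The saddle point in numbers: Si8-C1 2.25 Å (bond order 0.33) and Si8-C4 2.24 Å (bond order 0.36). On the mean the two forming and breaking bonds have come 51% of their way at the saddle point; the 152 steps of its class computed alike show a median of 51%, eight of ten between 49% and 54%: this step lies inside that span. Of these steps the half with a reaction energy of +1.4 kcal/mol or under has its saddle points at a median of 50%, the other half at 52%: in this class the bonds have come less far at the saddle points of the steps with the lower reaction energies; this step is of the half with the higher reaction energies. Its class beside two others computed alike, in the order of their median reaction energies; each gives that median and the median of how far the bonds have come at the saddle points: 45 steps of the kind an addition of a singlet carbene to an alkyne (a cyclopropene forms): -66.8 kcal/mol, 26%; 342 steps of the kind a [2+2] cycloaddition of a ketene with a carbonyl compound to a beta-lactone: -30.7 kcal/mol, 34%; this step's own class, 152 steps: +1.4 kcal/mol, 51%. A next step of this step's class has 3 points to allow for around the class's median: eight of ten or more of its steps keep within that; less far the lower that next step's reaction energy.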